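Notes to self, one step, forecast first. The forecaster had the structures, the two bonds that change, the level and the medium in front of it, and it had no number from the calculation.

The step as drawn: `O=[c:5]1[o:3][c:4](-c2ccccc2)[n:1][n:8]1-c1ccco1>>O=[C:5]=[O:3].c1ccc([C:4]#[N+:1][N-:8]c2ccco2)cc1`.

The step drawn here, read from left to right, is a loss of carbon dioxide from a 1,3,4-oxadiazol-2(3H)-one to a nitrile imine.

Reading the left side: a five-membered ring of C5, O3, C4, N1 and N8. C5 carries the exocyclic oxygen as a carbonyl, C4 carries the phenyl group and N8 carries the furyl group. O3 sits between C5 and C4, and N1 is bonded to both C4 and N8. On the right side C5 and O3 have left as carbon dioxide, along with the carbonyl oxygen. The chain of C4, N1 and N8 remains, with its phenyl and furyl groups. Two ring bonds break, C4-O3 and N8-C5. The right side draws C4-N1 as a triple bond, with a plus charge on N1 and a minus charge on N8.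

The forecaster reasoned from the reverse direction, the addition of the nitrile imine to carbon dioxide. It reasoned that the terminal nitrogen N8 should be the nucleophilic end and that C5 should be the electrophilic site. It thought the N8-C5 contact should form first and the C4-O3 contact should close later. Run backward, that would leave C4-O3 already stretched far at the transition state and N8-C5 only mildly stretched beyond a normal single bond.

For the barrier, the forecaster expected the loss of the delocalized ring to push the climb up. It thought the departure of carbon dioxide and the gain of a second molecule should pull the free-energy barrier down somewhat. It expected the furyl and phenyl groups to ease the break a little. From those opposing pulls it concluded on one figure for the barrier. The forecaster judged that a high-energy dipole among the products should put the transition state central rather than toward the products, but that premise is mistaken: by the Hammond postulate, a high-energy product tends to make a transition state more product-like.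

Now the calculation, geometry to begin with. The ring starts with C4-O3 measuring 1.37 Å at the reactant end of the path, next to N8-C5 measuring 1.39 Å. The optimised saddle point has C4-O3 measuring 2.32 Å at the transition state. The forecast of 2.05 Å for C4-O3 came out 0.27 Å too short. The other breaking bond shows up as N8-C5 measuring 1.73 Å. The forecast of 1.72 Å for N8-C5 came out 0.01 Å too short, which counts as a hit.

How high is the climb to that structure? For the energies, unless something else is named, an energy here is a free energy (harmonic, 1 M) at ωB97M-V/def2-TZVP on geometries from B3LYP-D3(BJ)/def2-SVP in the gas phase, and a barrier is counted from the reactant at its lowest located minimum. Keeping the structures of the saddle point and of the minima on both sides as B3LYP-D3(BJ)/def2-SVP gave them, the barrier in free energy (harmonic, 1 M) above the reactant at its lowest located minimum in the gas phase is 45.6 kcal/mol at B3LYP-D3(BJ)/def2-SVP, 46.2 kcal/mol at B3LYP/6-31G(d), 50.6 kcal/mol at M06-2X/6-311+G(d,p), 50.7 kcal/mol at PBE0-D3(BJ)/def2-TZVP and 52.7 kcal/mol at ωB97M-V/def2-TZVP. The blind forecast of 33.0 kcal/mol for the barrier in free energy (harmonic, 1 M) above the reactant at its lowest located minimum at ωB97M-V/def2-TZVP//B3LYP-D3(BJ)/def2-SVP in the gas phase came out 19.7 kcal/mol too low. The step as a whole comes with a 30.3 kcal/mol reaction energy in free energy (harmonic, 1 M) between the separate, relaxed molecules of the two sides at ωB97M-V/def2-TZVP//B3LYP-D3(BJ)/def2-SVP in the gas phase.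

Back to the saddle point, this time for its electrons. For these numbers, the bond orders are of Wiberg's kind, in the IAO basis and the charges are IAO charges, at B3LYP-D3(BJ)/def2-SVP. The structure has C4-O3 with a bond order of 0.15 at the transition state beside N8-C5 with a bond order of 0.54. Alongside them stand C4-N1 with a bond order of 2.16 and C5-O3 with a bond order of 1.59.

Charges next, atom by atom. The ring oxygen starts with a charge of -0.30 e on O3 at the reactant end of the path and arrives at a charge of -0.49 e on O3 at the transition state. The carbonyl carbon starts with a charge of 0.54 e on C5 at the reactant end of the path and arrives at a charge of 0.59 e on C5 at the transition state.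

How far has each breaking bond come? C4-O3 has made 85% of its change in bond order, while N8-C5 has made 51% of its change in bond order. On average the two breaking bonds stand at 68% of their change in bond order, with a synchronicity of 0.75 at the transition state. Along the path C4-O3 changes before N8-C5, and along the path the bonds change in one stage. The blind forecast that the transition state would be central does not hold: the transition state is late.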